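`COC(=O)[C:7]1=[C:9](C(OC)OC)[O:8][C:5](=[O:10])[C:6]1=[O:3]`

A methyl ester group sits on C7 and a dimethoxymethyl group on C9 in the reaction `COC(=O)[C:7]1=[C:9](C(OC)OC)[O:8][C:5](=[O:10])[C:6]1=[O:3]>>COC(=O)[C:7]([C:9](C(OC)OC)=[O:8])=[C:6]=[O:3].[C-:5]#[O+:10]`. As drawn, from left to right, this step is a loss of carbon monoxide from a furan-2,3-dione to an alpha-oxoketene. The reactant `COC(=O)[C:7]1=[C:9](C(OC)OC)[O:8][C:5](=[O:10])[C:6]1=[O:3]` holds a five-membered ring of four carbon atoms and one oxygen atom. In that ring, O8 is bonded to C9 and to C5. C5 carries O10 as a carbonyl group and is bonded to C6, which carries O3 as a carbonyl group and is bonded to C7. C7 is double-bonded to C9, and this carbon-carbon double bond closes the ring. C5 therefore stands between the ring oxygen and a ketone carbon. Two bonds break, O8-C5 and C5-C6, and both of them are bonds of C5. C5 and O10 make up the small product, carbon monoxide, `[C-:5]#[O+:10]`, drawn with a negative charge on C5 and a positive charge on O10. C5-O10 rises to a triple bond. The other product, `COC(=O)[C:7](=[C:6]=[O:3])[C:9](=[O:8])C(OC)OC`, is an open chain. C6-C7 rises to a double bond, which gives the ketene unit, with C6 bearing C7 and O3. O8-C9 rises to a double bond, which makes C9 a ketone carbon. C7-C9 drops to a single bond. B3LYP-D3(BJ)/def2-SVP, gas phase, for energies, geometries and harmonic frequencies alike; in this class one molecule passes through the saddle point, and both barriers count from the reactant at its lowest located minimum. The zero-point energy is the vibrational energy left at absolute zero; the saddle point's share less the starting point's is added to the electronic barrier. -2.6 kcal/mol: that is the correction of this step, whose barrier is 25.0 kcal/mol in electronic energy and 22.4 kcal/mol with zero-point energy. -2.8 kcal/mol is the median correction over 337 of the class's steps, and -3.0 kcal/mol to -2.6 kcal/mol holds four in five of them; the step told here lies at the upper end of that range. With 2.8 kcal/mol taken off, the electronic barrier met the barrier with zero-point energy within 0.2 kcal/mol in at least four of five counted steps; the same serves for a further step of the class. Tried on this step: 25.0 kcal/mol with 2.8 kcal/mol taken off comes to 22.2 kcal/mol; the calculation gives 22.4 kcal/mol: 0.2 kcal/mol off, inside the margin.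

How often such an estimate holds was counted on some computed cases of the class; for further cases it may hold less often.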